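Two bonds have to be made in `C1C[CH:6]=[CH:8][CH:7]=[CH:1]C1.CC(=O)[C:4]#[CH:5]>>CC(=O)[C:4]1=[CH:5][C@@H:6]2CCC[C@H:1]1[CH:7]=[CH:8]2`: C6-C5 and C1-C4 form, and each joins a ring carbon to an alkyne carbon. None is drawn as breaking. What changes otherwise is bond order: C6-C8 and C7-C1 drop to single bonds, C8-C7 rises to a double bond, and C5-C4 drops to a double bond. The acetyl group stays on C4. The atoms C1, C4, C5, C6, C8 and C7 make up the new ring of six atoms in the product.

The step drawn here, read from left to right, is a Diels-Alder reaction with an alkyne as the dienophile. Turning an acyl group about its bond to the alkyne carbon can give more than one saddle point, and only one of them is given here, so its barrier is not shown to be the lowest; in a check of twelve reactions of ester and ketone alkynes (b3lyp-d3bj with def2-svp, three starts each, one group turned) two or three were found, the next about as high as the lowest on ten.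

A sceptic asks what a single figure for the height of this saddle point is worth. Height measured in what kind of energy? Counted from where? And how far does the figure move when the kind of energy changes? To fix the terms, unless the sentence names something else, read every energy as electronic energy at ωB97M-V/def2-TZVP on geometries from B3LYP-D3(BJ)/def2-SVP in the gas phase and every barrier as measured from the separated molecules.

What does the bare electronic energy say? The saddle point carries a barrier of 19.7 kcal/mol above the separated molecules, in electronic energy at ωB97M-V/def2-TZVP//B3LYP-D3(BJ)/def2-SVP in the gas phase. Zero-point energy is the vibrational energy that a molecule keeps even in its lowest state. Is the figure safe once that term is counted? With it, the calculation arrives at a barrier of 20.9 kcal/mol above the separated molecules, in electronic energy with zero-point energy at ωB97M-V/def2-TZVP//B3LYP-D3(BJ)/def2-SVP in the gas phase. The next kind to ask about is enthalpy. Here the climb comes out as a barrier of 20.3 kcal/mol above the separated molecules, in enthalpy at ωB97M-V/def2-TZVP//B3LYP-D3(BJ)/def2-SVP in the gas phase.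

Free energy comes next, taken with harmonic modes. The saddle point now carries a barrier of 34.3 kcal/mol above the separated molecules, in free energy (harmonic, 1 atm) at ωB97M-V/def2-TZVP//B3LYP-D3(BJ)/def2-SVP in the gas phase. A second level offers a check on the gap between these kinds of energy: at B3LYP-D3(BJ)/def2-SVP in the gas phase, free energy (harmonic, 1 atm) in place of electronic energy raises the barrier, counted from the separated molecules, by 14.6 kcal/mol. Does the treatment of the low modes matter? With those modes handled after Grimme, the saddle point has a barrier of 34.6 kcal/mol above the separated molecules, in free energy (low modes after Grimme, 1 atm) at ωB97M-V/def2-TZVP//B3LYP-D3(BJ)/def2-SVP in the gas phase. One setting remains open, the standard state. With that changed, the harmonic treatment comes to a barrier of 32.4 kcal/mol above the separated molecules, in free energy (harmonic, 1 M) at ωB97M-V/def2-TZVP//B3LYP-D3(BJ)/def2-SVP in the gas phase, and the Grimme treatment to a barrier of 32.7 kcal/mol above the separated molecules, in free energy (low modes after Grimme, 1 M) at ωB97M-V/def2-TZVP//B3LYP-D3(BJ)/def2-SVP in the gas phase.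

Where does the step lead? The step shows a reaction energy of -55.6 kcal/mol between the minima at the two ends of the path, in electronic energy at ωB97M-V/def2-TZVP//B3LYP-D3(BJ)/def2-SVP in the gas phase. It also shows a reaction energy of -54.0 kcal/mol between the minima at the two ends of the path, in electronic energy at B3LYP-D3(BJ)/def2-SVP in the gas phase.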